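In the reaction `C[Si:1](C)(C)[O:2]/[CH:9]=[CH:4]\[CH:8]=[N:5]\C(F)(F)F>>C[Si:1](C)(C)[N:5](C(F)(F)F)/[CH:8]=[CH:4]\[CH:9]=[O:2]`, three methyl groups and O2 sit on Si1, and a trifluoromethyl group sits on N5, at the other end of a chain that starts from O2. As drawn, from left to right, this step is a 1,5-shift of a silyl group from oxygen to nitrogen. The reactant `C[Si:1](C)(C)[O:2]/[CH:9]=[CH:4]\[CH:8]=[N:5]\C(F)(F)F` is a silyl enol ether joined to an imine: O2 is bonded to C9, C9 is double-bonded to C4, C4 is bonded to C8, and C8 is double-bonded to N5. Each of the three chain carbon atoms bears one hydrogen, and across the C9-C4 double bond O2 and C8 are drawn on the same side. In the step, the N5-Si1 bond forms and the O2-Si1 bond breaks. Along the chain, C9-O2 rises to a double bond, C9-C4 drops to a single bond, C8-C4 rises to a double bond, and N5-C8 drops to a single bond. The product `C[Si:1](C)(C)[N:5](/[CH:8]=[CH:4]\[CH:9]=[O:2])C(F)(F)F` carries an aldehyde group at C9, and N5 now bears Si1, the trifluoromethyl group and C8. Both barriers are electronic energies in the gas phase, counted from the reactant at its lowest located minimum, on geometries from B3LYP-D3(BJ)/def2-SVP. This step's barrier is 15.8 kcal/mol at B3LYP-D3(BJ)/def2-SVP and 17.6 kcal/mol at B3LYP-D3(BJ)/def2-TZVP: it moves by +1.8 kcal/mol. In its class, 64 steps computed alike, the same change comes to +1.1 kcal/mol in the median and to between +0.7 kcal/mol and +3.0 kcal/mol in eight of ten: this step lies inside that span. A median move of +1.1 kcal/mol is less than the scatter around it: the allowance counts for more than the median; for a next step of this class computed alike, add the class's median to its barrier at B3LYP-D3(BJ)/def2-SVP and allow 1.9 kcal/mol either way for the barrier at B3LYP-D3(BJ)/def2-TZVP: it held in eight of ten or more of these steps. This step's own two misses: 1.8 kcal/mol with nothing added, 0.7 kcal/mol with the median added (16.9 kcal/mol against 17.6 kcal/mol); the second is within the allowance. This step is one of the 64 steps counted.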